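The reaction to consider is `CCCc1nc([C:1](C)=[CH2:9])c(C(=O)O)n1Cc1ccc(-c2ccccc2C(=O)O)cc1.C1CC[CH:5]CC1>>CCCc1nc([C:1](C)[CH2:9][CH:5]2CCCCC2)c(C(=O)O)n1Cc1ccc(-c2ccccc2C(=O)O)cc1`. C9 is a bare methylene end, while C1 bears a methyl group and the imidazole ring, whose neighbouring ring carbon carries a carboxylic acid group. C5 is the radical carbon of the cyclohexyl radical. The step is an attack of a carbon radical on the methylene carbon of a vinyl arene. One bond forms, C9-C5, and C9-C1 falls to a single bond. In the product as drawn, C1 carries the unpaired electron.

The forecaster reasoned that a sigma bond gained for a pi bond and a new radical delocalised into the ring should make the step clearly exothermic. It inferred that the transition state should be early, with a long forming bond. The forecaster thought the nucleophilic cyclohexyl radical and the electron-withdrawing ring would form a polar match and lower the barrier somewhat. The forecaster argued that a twist of the isopropenyl group out of the ring plane might give back part of that benefit. The forecaster assumed that the weak contact between the partners would add a little to the barrier.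

How long is the forming bond at the saddle point? The computed structure shows C9-C5 at 2.34 Å at the transition state. The guess of 2.31 Å for C9-C5 proved 0.03 Å too short. The product side of the computation yields C9-C5 of length 1.55 Å at the path's end. For the double bond of the alkene, the calculation shows a C9-C1 separation of 1.33 Å at the reactant end, C9-C1 measuring 1.35 Å at the transition state and C9-C1 measuring 1.50 Å at the product end of the path.

How high does the barrier lie? The geometries and energies were taken from OrbMol v2 (a neural network potential). Numbers mean gas-phase electronic energy, counted from the complex of both partners. The computation returns a 4.2 kcal/mol barrier. The blind guess of 6.5 kcal/mol for the barrier ended up 2.3 kcal/mol too high. The step closes with a reaction energy of -31.3 kcal/mol, between the minima at either end. Just one starting arrangement and conformer of the partners was followed. The potential stands in for ωB97M-V/def2-TZVPD.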